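In `CC(C)/[CH:3]=[S+:8]/[O-:9].CN(C)C(=O)[CH:6]=[CH2:2]>>CC(C)[C@@H:3]1[S:8][O:9][CH2:2][C@H:6]1C(=O)N(C)C` you have to make two bonds, C3-C6 and O9-C2. C3-S8 drops to a single bond, and C6-C2 drops to a single bond too. Follow the atoms in the drawing: C3 and C2 end up joined through C6 on one side and through S8 and O9 on the other, so a ring of five atoms closes.

Now make one change. The dimethylcarbamoyl group of `[CH2:2]=[CH:6]C(=O)N(C)C` sits on C6. In `[CH2:2]=[CH:6]c1ccoc1` a 3-furyl group stands in its place, and the other reactant, `CC(C)/[CH:3]=[S+:8]/[O-:9]`, stays as it is. Where does that put the change? Directly on an atom that gains a bond. C6 is one end of C3-C6.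

You can now write down what is open. What does the swap do to the barrier? Does C3-C6, the bond at the substituted carbon, respond, or O9-C2, at the other end of the alkene? Does the charge on C6 move? And where does the step end?

Take the barrier. Barriers are counted from the separated molecules; unless something else is named they are given in electronic energy, in the gas phase, at ωB97M-V/def2-TZVP//B3LYP-D3(BJ)/def2-SVP. On that footing, going from the dimethylcarbamoyl member to the 3-furyl member raises the barrier in electronic energy above the separated molecules at ωB97M-V/def2-TZVP//B3LYP-D3(BJ)/def2-SVP in the gas phase by 2.8 kcal/mol, from 17.8 kcal/mol to 20.6 kcal/mol.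

Now look inside each transition state, exo in both members, with the reacting atoms in a ring of five. The charges are IAO charges and the bond orders are of Wiberg's kind, in the IAO basis, at B3LYP-D3(BJ)/def2-SVP. Where do the two saddle points sit on the path? The transition state is early in both members. Start with C3-C6, the bond at the atom carrying the change, and set O9-C2 beside it. How do you find this pair in the dimethylcarbamoyl member? At the transition state of the dimethylcarbamoyl member, O9-C2 and C3-C6 are about equally far along. And what do you see across the two members? The two members are about the same in the share of its change in bond order that C3-C6 has made, the share of its change in bond order that O9-C2 has made, the charge on C3, the charge on O9 and the charge on C2, all at the transition state.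

Turn to C6 itself, the atom that bears the group. What charge does it carry? The charge on C6 at the transition state of the dimethylcarbamoyl member, -0.22 e, is more negative than that at the transition state of the 3-furyl member, -0.18 e.

The products are `CC(C)[C@@H:3]1[S:8][O:9][CH2:2][C@H:6]1C(=O)N(C)C` and `CC(C)[C@H:3]1[S:8][O:9][CH2:2][C@@H:6]1c1ccoc1`, each a ring with S8 bonded to O9. As for the end of the step, the reaction energy in electronic energy between the separate, relaxed molecules of the two sides at ωB97M-V/def2-TZVP//B3LYP-D3(BJ)/def2-SVP in the gas phase for the 3-furyl member, -33.2 kcal/mol, is higher than that for the dimethylcarbamoyl member, -36.6 kcal/mol.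

A second pair of barriers closes the comparison: the barrier in electronic energy above the separated molecules at B3LYP-D3(BJ)/def2-SVP in the gas phase for the 3-furyl member, 9.3 kcal/mol, is higher than that for the dimethylcarbamoyl member, 5.6 kcal/mol.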